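`O=c1o[cH:3][cH:7][cH:8][c:9]1F.[CH:4]#[CH:5]>>O=C1O[C@H:3]2[CH:7]=[CH:8][C@:9]1(F)[CH:4]=[CH:5]2`

`O=c1o[cH:3][cH:7][cH:8][c:9]1F.COB(OC)[C:4]#[CH:5]>>COB(OC)[C:4]1=[CH:5][C@@H:3]2OC(=O)[C@@:9]1(F)[CH:8]=[CH:7]2`

Taken from left to right as drawn, the one reaction is a Diels-Alder reaction of a 2-pyrone with an alkyne and so is the other.

One group is swapped between the two drawings: the hydrogen on C4 of the alkyne in the hydrogen member is a dimethoxyboryl group in the dimethoxyboryl member. On the left-hand side of each reaction stand two molecules, the same fluorinated pyrone in both and an alkyne. The pyrone ring holds the ring oxygen, the carbonyl carbon, C3, C7, C8 and C9, with the fluorine on C9. The alkyne is C4-C5, a triple bond with a hydrogen on C5. On the right-hand side stands one molecule. It is a bicycle: a ring of six carbons spanned by a bridge of one oxygen and the carbonyl carbon.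

The bond changes are the same for both members. C9-C4 forms and C3-C5 forms, two new bonds that join the alkyne carbons to the pyrone. C7-C3 drops to a single bond, C9-C8 drops to a single bond, and C8-C7 rises to a double bond. C4-C5 stands as a double bond on the right-hand side, and the triple bond is gone.

The changed group sits directly on C4: on the left-hand side on an alkyne carbon, on the right-hand side on a carbon of the C4-C5 double bond, at one end of the new C9-C4 bond.

Reaction energies are ranked with their signs, the more negative being the lower, and not ranked at 1.0 kcal/mol or less apart; only the medium changes; the reaction energies stay electronic and at B3LYP-D3(BJ)/def2-SVP; in the solvent model no structure is relaxed again: reactants and products stand as optimised in the gas phase; a reaction energy is, for both members, the difference between the separate, relaxed molecules of the two sides, left-hand side subtracted from right-hand side.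

The reaction energies in the gas phase are -38.7 kcal/mol (the hydrogen member) and -35.7 kcal/mol (the dimethoxyboryl member): the hydrogen member is lower in reaction energy by 3.0 kcal/mol.

For the reaction energy in a conductor-like polarizable continuum model of toluene the calculation returns -37.6 kcal/mol for the hydrogen member and -34.2 kcal/mol for the dimethoxyboryl member; the two differ by 3.4 kcal/mol, with the hydrogen member the lower.

On paper, the dimethoxyboryl member's reaction forwards and the hydrogen member's backwards add up to an exchange, whose energy is the dimethoxyboryl member's reaction energy less the hydrogen member's.

Putting the conductor-like model of toluene in place of the gas phase shifts the hydrogen member's reaction energy by +1.1 kcal/mol and the dimethoxyboryl member's by +1.5 kcal/mol; the difference reads +3.0 kcal/mol in the gas phase and +3.4 kcal/mol in the conductor-like model of toluene and so changes by 0.4 kcal/mol.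

From 315 reactions of this class 533 pairs were formed and counted: one reaction energy shifts by 1.1 kcal/mol and a pair's difference by 0.3 kcal/mol (median sizes); in eight pairs out of ten the difference changes by 0.5 kcal/mol at most; of 414 pairs with a lower member in the gas phase, that member is still the lower in the conductor-like model of toluene in 395, the other one in none, and the call is too close in 19; this pair was itself counted.

On a further pair from this class, no correction is applied: the difference in the gas phase is taken over in the conductor-like model of toluene, and eight times out of ten that misses by 0.5 kcal/mol or less; the lower member stays the lower in 395 of 414 pairs that can be ranked; one reaction energy alone shifts by 1.1 kcal/mol in the median, at least double the 0.3 kcal/mol of a difference; the accuracy of the continuum model is not what these counts test.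

The rule, applied to this pair, misses by 0.4 kcal/mol, within the 0.5 kcal/mol allowed; and the hydrogen member keeps the lower reaction energy from the gas phase to the conductor-like model of toluene.

How often such an estimate holds was counted on some computed cases of the class; for further cases it may hold less often.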